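In `C[C:8]1(C)[C:6](=O)[O:3][C@@H:9]1C1OCCO1>>C[C:8](C)=[CH:9]C1OCCO1.O=[C:6]=[O:3]`, the bonds that have to break are C8-C6 and C9-O3. The step drawn here, read from left to right, is a loss of carbon dioxide from a beta-lactone ([2+2] cycloreversion to an alkene). The reactant `C[C:8]1(C)[C:6](=O)[O:3][C@@H:9]1C1OCCO1` contains a four-membered lactone ring made up of C8, C6, O3 and C9. C6 is the carbonyl carbon of that ring: it is bonded to O3 and carries a second oxygen, outside the ring, by a double bond. C8 carries two methyl groups. C9 carries one hydrogen and a dioxolane ring, attached through the carbon that lies between the two oxygens of the dioxolane, and C9 is the stereocentre of the drawing. The fragment holding C8 and C9 becomes the alkene `C[C:8](C)=[CH:9]C1OCCO1`, in which C8-C9 rises to a double bond. The stereo mark on C9 is absent from that structure. The fragment holding C6 and O3 becomes carbon dioxide, `O=[C:6]=[O:3]`, in which O3-C6 rises to a double bond, with C6 doubly bonded to both of its oxygens. All barriers rest on electronic energies from B3LYP-D3(BJ)/def2-SVP; as its zero a barrier has the reactant at its lowest located minimum; the structures are the gas-phase ones throughout, and a solvent model is laid on them in single-point calculations. This step has a barrier of 38.9 kcal/mol in the gas phase and one of 38.5 kcal/mol in a conductor-like polarizable continuum model of toluene; the shift with the change of medium is -0.4 kcal/mol. Looking at all 172 counted steps of this class, the median of the shifts is -2.1 kcal/mol, and -3.5 kcal/mol to -0.3 kcal/mol is the span of eight in ten; this step is one of the counted; it lies within that span. With a further step of the class in view, the barrier in the gas phase less 2.1 kcal/mol serves as the estimate of the one in the conductor-like model of toluene; that estimate has a margin of 1.8 kcal/mol (so far does the span reach from its median); the margin tells how well the one medium's barrier can stand in for the other's, nothing on the continuum model's accuracy; the margin of this class is larger than half of its median shift (1.8 kcal/mol against 2.1 kcal/mol): in eight of ten counted steps the barrier shifts the same way, by -3.5 kcal/mol at one end and -0.3 kcal/mol at the other. Carried out on this step, the rule gives 38.9 kcal/mol less 2.1 kcal/mol, that is 36.8 kcal/mol; the calculation in the conductor-like model of toluene gives 38.5 kcal/mol, a distance of 1.7 kcal/mol, inside the margin; without the 2.1 kcal/mol of the rule the gap is 0.4 kcal/mol, the smaller of the two: here the 2.1 kcal/mol takes the estimate further off.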